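Exam question: following `CCOC(C)(C)[C:9]#[CH:8].C1CO[BH:2]O1>>CCOC(C)(C)/[CH:9]=[CH:8]/[B:2]1OCCO1` from left to right, which bonds change, where does the transition state lie and how high is the barrier?

Answer: two bonds have to form, C8-B2 and C9-H2, and one has to break, B2-H2. The alkyne `[CH:8]#[C:9]C(C)(C)OCC` brings C8 and C9, the two carbons of its triple bond. C8 is the terminal carbon and bears a hydrogen of its own. C9 is joined to a quaternary carbon, which carries two methyl groups and an ethoxy group. The borane `[BH:2]1OCCO1` is a five-membered ring made of two oxygens, two carbons and one boron. B2 is that boron: it is bonded to the two ring oxygens and to H2.

The product `CCOC(C)(C)/[CH:9]=[CH:8]/[B:2]1OCCO1` keeps that ring whole. In it B2 stands on C8, the former H2 stands on C9, and C8-C9 is drawn as a double bond where the alkyne has a triple bond. So the boron goes to the terminal carbon and the hydrogen to the inner one. The step drawn here, read from left to right, is a hydroboration of an alkyne by a free monomeric borane, boron and hydrogen adding to one side over four centres.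

Two conventions go with every number that comes next. Here the level is B3LYP-D3(BJ)/def2-SVP in the gas phase, energies are told in electronic energy and a barrier is measured from the complex of the two partners, save where something else is named. The charges are IAO charges and the bond orders are of Wiberg's kind, in the IAO basis.

The pairs to read are C8 and B2, C9 and H2, B2 and H2: 2% of the way along the stretch of the path in which the bonds change, the electronic energy at B3LYP-D3(BJ)/def2-SVP in the gas phase lies 20.4 kcal/mol above the complex of the two partners; C8-B2 measures 2.38 Å (bond order 0.13), C9-H2 measures 2.30 Å (0.00), B2-H2 measures 1.19 Å (0.93).

Where does the transition state lie? The transition state comes at 38% of the stretch of the path in which the bonds change. Which lengths and bond orders do C8-B2, C9-H2 and B2-H2 have there? 38% of the way along the stretch of the path in which the bonds change, the electronic energy at B3LYP-D3(BJ)/def2-SVP in the gas phase lies 37.2 kcal/mol above the complex of the two partners; C8-B2 measures 1.77 Å (bond order 0.53), C9-H2 measures 1.70 Å (0.16), B2-H2 measures 1.26 Å (0.67).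

How high is that saddle point? The calculation gives a 37.2 kcal/mol barrier at B3LYP-D3(BJ)/def2-SVP in the gas phase, in electronic energy, above the complex of the two partners. Beside it stands a 36.2 kcal/mol barrier at ωB97M-V/def2-TZVP//B3LYP-D3(BJ)/def2-SVP in the gas phase, in electronic energy, above the complex of the two partners.

How far have the three changing bonds moved by the transition state? The three forming and breaking bonds have made 33% of their change in bond order at the transition state, on average: by that measure (under 40% early, over 60% late) it is early; where it lies on the way, in per cent of the stretch, is another measure. The path runs in one stage.

Then the same three bonds, C8-B2, C9-H2 and B2-H2, are read once more: 74% of the way along the stretch of the path in which the bonds change, the electronic energy at B3LYP-D3(BJ)/def2-SVP in the gas phase lies 5.1 kcal/mol above the complex of the two partners; C8-B2 measures 1.54 Å (bond order 0.92), C9-H2 measures 1.12 Å (0.80), B2-H2 measures 1.73 Å (0.11). From the point at 74% of that stretch the energy has 49.7 kcal/mol yet to fall to the minimum at the product end of the path. The whole step has a -44.6 kcal/mol reaction energy at B3LYP-D3(BJ)/def2-SVP in the gas phase, in electronic energy, between the minima at the two ends of the path.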